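Start with the drawings: furan, `c1ccoc1`, meets one of two imines, `[CH:1](=[N:5]\c1ncco1)/c1ccccc1` or `FC(F)(F)/[N:5]=[CH:1]/c1ccccc1`. In both imines the phenyl group sits on C1, at one end of the carbon-nitrogen double bond. The group that varies sits on N5, at the other end: oxazol-2-yl in one imine, trifluoromethyl in the other. The change therefore stands directly on an atom that gains a bond. The two reactions as drawn are `o1[cH:2][cH:3][cH:7][cH:4]1.c1ccc(/[CH:1]=[N:5]/c2ncco2)cc1>>c1ccc([C@@H:1]2[C@@H:2]3O[C@@H:4]([CH:7]=[CH:3]3)[N:5]2c2ncco2)cc1` and `o1[cH:2][cH:3][cH:7][cH:4]1.FC(F)(F)/[N:5]=[CH:1]/c1ccccc1>>FC(F)(F)[N:5]1[C@H:4]2O[C@H:2]([CH:3]=[CH:7]2)[C@H:1]1c1ccccc1`. C2 and C4 are the furan carbons next to oxygen, and in the same step C2-C1 and C4-N5 form. C1-N5, C2-C3 and C4-C7 drop to single bonds, and C3-C7 rises to a double bond. The reacting atoms form a ring of six atoms, and both members take the exo path.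

The forecaster reasoned that the group on N5 would set the barrier by how strongly it pulled electron density out of the carbon-nitrogen double bond. The forecaster expected the trifluoromethyl group to pull purely by induction and make C1 more electrophilic. The forecaster thought the oxazol-2-yl group would act by conjugation; it reasoned that part of that stabilization of the free imine would be lost as the pi bond was consumed. The forecaster judged that this group would steady the charge on N5 less efficiently. The forecaster concluded that the trifluoromethyl member should have the lower barrier, and it expected a definite gap between the two.

The setting, unless another is named: electronic energy, ωB97M-V/def2-TZVP//B3LYP-D3(BJ)/def2-SVP, the gas phase, with a barrier measured from the separated molecules. The blind forecast that the trifluoromethyl member would have the lower barrier does not hold: the barrier in electronic energy above the separated molecules at ωB97M-V/def2-TZVP//B3LYP-D3(BJ)/def2-SVP in the gas phase for the oxazol-2-yl member, 20.8 kcal/mol, is lower than that for the trifluoromethyl member, 22.1 kcal/mol. On the size of the gap, the blind forecast of 3.0 kcal/mol for the gap by which the trifluoromethyl member would lie below the other, both barriers taken in electronic energy above the separated molecules at ωB97M-V/def2-TZVP//B3LYP-D3(BJ)/def2-SVP in the gas phase, came out 4.3 kcal/mol too large. With the swap at N5, the barrier in electronic energy above the separated molecules at ωB97M-V/def2-TZVP//B3LYP-D3(BJ)/def2-SVP in the gas phase of the oxazol-2-yl member lies 1.3 kcal/mol below that of the trifluoromethyl member.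

Now the two transition states. By bond order is meant the Wiberg bond order in the IAO basis, at B3LYP-D3(BJ)/def2-SVP. The bond that closes on the changed atom is C4-N5. C4-N5 at the transition state of the trifluoromethyl member, 2.05 Å, is shorter than that bond at the transition state of the oxazol-2-yl member, 2.22 Å. Then, at the carbon end of the imine, C2-C1 at the transition state of the oxazol-2-yl member, 1.77 Å, is shorter than that bond at the transition state of the trifluoromethyl member, 1.95 Å. At the transition state of the oxazol-2-yl member, C2-C1 is further along than C4-N5.

How evenly do the two bonds change? The synchronicity at the transition state of the trifluoromethyl member, 0.86, is larger than that at the transition state of the oxazol-2-yl member, 0.65. How far have they come on average? The mean share of their change in bond order that the two forming bonds have made at the transition state of the trifluoromethyl member, 51%, and that at the transition state of the oxazol-2-yl member, 53%, are about the same. The transition state is central in both members.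

Where does each step end? The oxazol-2-yl member comes out with a reaction energy for the oxazol-2-yl member of -3.6 kcal/mol in electronic energy between the separate, relaxed molecules of the two sides at ωB97M-V/def2-TZVP//B3LYP-D3(BJ)/def2-SVP in the gas phase. The trifluoromethyl member comes out with a reaction energy for the trifluoromethyl member of -2.6 kcal/mol in electronic energy between the separate, relaxed molecules of the two sides at ωB97M-V/def2-TZVP//B3LYP-D3(BJ)/def2-SVP in the gas phase. For the barriers at the geometry's own level, the barrier in electronic energy above the separated molecules at B3LYP-D3(BJ)/def2-SVP in the gas phase for the trifluoromethyl member, 20.8 kcal/mol, and that for the oxazol-2-yl member, 20.5 kcal/mol, are about the same.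

Does the C2-C1 distance at the transition state go along with the barrier here?

In this pair the lower barrier in electronic energy above the separated molecules at ωB97M-V/def2-TZVP//B3LYP-D3(BJ)/def2-SVP in the gas phase goes with the shorter C2-C1 distance at the transition state.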